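Question: given `C[c:5]1oc(=O)[cH:8][cH:9][cH:6]1.CS[C:4]#[CH:7]>>CS[C:4]1=[CH:7][C@H:8]2C(=O)O[C@:5]1(C)[CH:6]=[CH:9]2`, which bonds change, how high is the barrier and where does the transition state lie?

In the pyrone `C[c:5]1[cH:6][cH:9][cH:8]c(=O)o1`, C5 carries a methyl group and the ring oxygen, while C8 carries a hydrogen and stands next to the ring carbonyl carbon. C8 is bonded to C9, C9 to C6 and C6 to C5, and both C9 and C6 carry a hydrogen. In the alkyne `[CH:7]#[C:4]SC`, C4 carries the methylthio group and C7 a hydrogen. The drawn product is `CS[C:4]1=[CH:7][C@@H:8]2[CH:9]=[CH:6][C@@:5]1(C)OC2=O`. Two bonds form, C8-C7 and C5-C4, and together they close a bridged ring. C9-C6 rises to a double bond, and C7-C4 stands as a double bond where the alkyne has a triple one.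

As drawn, from left to right, this step is a Diels-Alder reaction of a 2-pyrone with an alkyne.

From these structures the forecaster reasoned that the pyrone ring would have to give up some delocalization on the way to the transition state. The forecaster judged the alkyne a poor dienophile with the methylthio group only a mild activator. The forecaster concluded that the step should be sluggish. The forecaster reasoned that the sulfur lone pair should stabilize positive character on C4 and that the carbonyl could take up negative character, so C8-C7 should build up before C5-C4. The forecaster thought that the methyl and methylthio groups should make C5 and C4 come together more reluctantly than C8 and C7. The forecaster expected one transition state with both bonds partly formed and no intermediate, so the path should run in one stage. That transition state should be central between complex and product.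

Now to the calculation. Energies are given in electronic energy at B3LYP-D3(BJ)/def2-SVP in the gas phase, unless something else is named, and a barrier is counted from the complex of the two partners. By bond order is meant the Wiberg bond order in the IAO basis, by charge the IAO charge.

The bonds to watch are C8-C7 and C5-C4. For these two, at 2% of the stretch of the path in which the bonds change the electronic energy at B3LYP-D3(BJ)/def2-SVP in the gas phase is 13.5 kcal/mol above the complex of the two partners, with C8-C7 at 2.56 Å (bond order 0.06), C5-C4 at 2.74 Å (0.04).

Where does the transition state lie? The transition state comes at 40% of the stretch of the path in which the bonds change. How do C8-C7 and C5-C4 stand at that point? At 40% of the stretch of the path in which the bonds change the electronic energy at B3LYP-D3(BJ)/def2-SVP in the gas phase is 23.9 kcal/mol above the complex of the two partners, with C8-C7 at 2.12 Å (bond order 0.38), C5-C4 at 2.38 Å (0.27). The blind forecast that the transition state would be central does not hold: the two forming bonds have made 33% of their change in bond order at the transition state, on average: by that measure (under 40% early, over 60% late) it is early; where it lies on the way, in per cent of the stretch, is another measure.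

How high is the barrier? The calculation gives a barrier in electronic energy above the complex of the two partners at ωB97M-V/def2-TZVP//B3LYP-D3(BJ)/def2-SVP in the gas phase that comes to 27.2 kcal/mol. Beside it stands a barrier in electronic energy above the complex of the two partners at B3LYP-D3(BJ)/def2-SVP in the gas phase that comes to 23.9 kcal/mol. The blind forecast of 27.0 kcal/mol for the barrier in electronic energy above the complex of the two partners at B3LYP-D3(BJ)/def2-SVP in the gas phase was 3.1 kcal/mol too high.

Do the two forming bonds change together or one after the other? C8-C7 reaches half of its change at 48% of the stretch of the path in which the bonds change, and C5-C4 reaches half of its change at 57% of that stretch. The blind forecast that C8-C7 would change before C5-C4 along the path has the numbers leaning its way: they put C8-C7 ahead, though not by enough on every measure for a firm call.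

As to the shape of the path, the forecast that the path would run in one stage holds: the path has a single stage.

Next, for C8-C7 and C5-C4, at 98% of the stretch of the path in which the bonds change the electronic energy at B3LYP-D3(BJ)/def2-SVP in the gas phase is 17.7 kcal/mol below the complex of the two partners, with C8-C7 at 1.57 Å (bond order 0.94), C5-C4 at 1.71 Å (0.88). At 98% of that stretch the path is not yet at its end: the energy there lies 12.7 kcal/mol above the minimum at the product end of the path. The whole step comes to a reaction energy of -30.4 kcal/mol in electronic energy between the minima at the two ends of the path at B3LYP-D3(BJ)/def2-SVP in the gas phase.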